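Student: How does the hydrogen on the ring carbon of this aziridine get across to the nitrogen, and how high is the climb?

Start with what the drawing shows. The reactant `C[C@]1(C#N)[NH:3][C@@H:5]1C` is a ring of three atoms: the nitrogen N3 and two carbons. C5 carries a methyl group and the hydrogen H5. The other ring carbon carries a methyl group and the cyano group. N3 has one hydrogen of its own. In the product `C[C@]1(C#N)[NH2+:3][C-:5]1C` the ring is still there, but N3 now holds two hydrogens and a positive formal charge, and C5 has a negative formal charge with only its methyl group and its two ring neighbours. Two bonds change. C5-H5 breaks. N3-H5 forms. N3 and C5 are bonded to each other, so the reacting atoms N3, C5 and H5 make a ring of three atoms at the transition state.

What would one expect from the structures alone? The forecaster reasoned that the cyano group stands on the other ring carbon and so could not steady the negative charge on C5. It reasoned that the separated charges would have no shelter, so the product should lie high above the reactant. The forecaster argued that a shift between two atoms already bonded to each other would force a tight arrangement with poor overlap, so the barrier should be large. The forecaster concluded that the transition state would come late, because the energy was expected to climb almost all the way to the product. It thought that C5-H5 would loosen first, and that N3-H5 would tighten only near the end. The forecaster pictured no intermediate plateau and expected a single rise to a single saddle.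

Now follow the path. Two conventions are needed: energies are given in electronic energy at B3LYP-D3(BJ)/def2-SVP in the gas phase, unless something else is named, and a barrier is counted from the minimum at the reactant end of the path; and charges are IAO charges and bond orders are Wiberg bond orders in the IAO basis.

Look at where H5 stands between its two partners near the start of the stretch: 9% into the stretch of the path in which the bonds change, the electronic energy at B3LYP-D3(BJ)/def2-SVP in the gas phase stands at 60.8 kcal/mol above the minimum at the reactant end of the path; N3-H5 is 1.62 Å long (bond order 0.09), C5-H5 is 1.13 Å long (0.85).

Next, where is the top? The calculation places it like this: the transition state comes at 52% of the stretch of the path in which the bonds change. For the climb itself the calculation gives a barrier of 80.1 kcal/mol in electronic energy above the minimum at the reactant end of the path at B3LYP-D3(BJ)/def2-SVP in the gas phase. On the same geometries, the second level gives a barrier of 78.6 kcal/mol in electronic energy above the minimum at the reactant end of the path at ωB97M-V/def2-TZVP//B3LYP-D3(BJ)/def2-SVP in the gas phase. On the height, the blind forecast of 62.0 kcal/mol for the barrier in electronic energy above the minimum at the reactant end of the path at B3LYP-D3(BJ)/def2-SVP in the gas phase came out 18.1 kcal/mol too low. On the place of the top, the blind forecast that the transition state would be late does not hold: judged by how far the bond changes have come, the transition state is central.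

Past the top, look again at the two distances from H5 and at the energy that remains: 72% into the stretch of the path in which the bonds change, the electronic energy at B3LYP-D3(BJ)/def2-SVP in the gas phase stands at 78.3 kcal/mol above the minimum at the reactant end of the path; N3-H5 is 1.08 Å long (bond order 0.70), C5-H5 is 1.55 Å long (0.21).

Do the two bonds change one after the other? The calculation gives two marks: C5-H5 is half changed at 45% of the stretch of the path in which the bonds change, and N3-H5 is half changed at 47% of that stretch. On the sequence, the blind forecast that C5-H5 would change before N3-H5 along the path stays open: the calculation does not settle it.

Last, is there any second event along the way? On the shape of the path, the forecast that the path would run in one stage holds: the path runs in one stage.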